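Study notes on one step. Reading the groups off first: a trimethylsilyl group sits on one reacting ring carbon, a chlorine sits on the ring carbon next to it, and two carbonyl groups stand side by side in the same ring, one of them attached to the ring oxygen.

The step as drawn: `C[Si](C)(C)[C:6]1=[C:10](Cl)[C:3](=[O:1])[C:8](=[O:5])[O:2]1>>C[Si](C)(C)[C:6]([C:10](Cl)=[C:3]=[O:1])=[O:2].[C-:8]#[O+:5]`.

The step drawn here, read from left to right, is a loss of carbon monoxide from a furan-2,3-dione to an alpha-oxoketene.

The reactant is a five-membered ring of four carbons and one oxygen. Going round it by labels: O2 is bonded to C6, C6 is double-bonded to C10, C10 is bonded to C3, C3 to C8, and C8 closes the ring back to O2. C6 carries the silicon of the trimethylsilyl group, and C10 carries the chlorine. C3 carries O1 as a ketone oxygen. C8 carries O5 as a carbonyl oxygen and shares O2 with C6, which makes C8 the carbonyl carbon of a cyclic ester. The ring carbons bear no hydrogen.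

Two bonds break: O2-C8 and C8-C3. C8 and O5 leave the ring as one unit, and C8-O5 rises to a triple bond in `[C-]#[O+]`. The other product, `C[Si](C)(C)[C:6](=[O:2])[C:10](Cl)=[C:3]=[O:1]`, has no ring. In it, O2-C6 rises to a double bond, which leaves C6 as a ketone carbon bearing the trimethylsilyl group. C10-C6 drops to a single bond, and C3-C10 rises to a double bond. C10 still bears the chlorine, and C3 is now the central carbon of the ketene, double-bonded to both C10 and O1.

Gas phase, electronic energies, barriers from the reactant at its lowest located minimum; the geometries come from B3LYP-D3(BJ)/def2-SVP.

From M06-2X/def2-TZVP to ωB97M-V/def2-TZVP this step's barrier goes from 34.9 kcal/mol to 33.9 kcal/mol: by -1.0 kcal/mol.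

That move has a median of -1.0 kcal/mol in its class (219 steps computed alike) and runs from -1.5 kcal/mol to -0.4 kcal/mol in eight of ten: this step lies inside that span.

In eight of ten or more of these steps the class's median, added to the barrier at M06-2X/def2-TZVP, gave the barrier at ωB97M-V/def2-TZVP to within 0.6 kcal/mol: on a next step of the class computed alike allow for that much.

Held against this step: the sum, 33.9 kcal/mol, lies 0.0 kcal/mol from the barrier at ωB97M-V/def2-TZVP, 33.9 kcal/mol: inside the allowance.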